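For the step `Cl[C@H:5]1[CH2:4][CH:8]=[N:9]1>>Cl/[CH:5]=[N:9]\[CH:8]=[CH2:4]`, how far does the barrier differ from one level of theory to the next?

Let us begin with the bonds. C4-C5 breaks. Nothing new has to be joined, as the other three changes sit on bonds that are already there. C4-C8 rises to a double bond, N9-C5 rises to a double bond, and C8-N9 drops to a single bond. Now read the product along its chain. C5 carries the chlorine and a double bond to N9, N9 has a single bond to C8, and C8 has a double bond to C4, which is a methylene end. The reactant's four-membered ring of C5, C4, C8 and N9 is gone.

As drawn, from left to right, this step is a four-electron ring opening of a 1-azetine.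

The saddle point between these structures and the minima on both sides were optimised at B3LYP-D3(BJ)/def2-SVP, and every other level here is a single point on those geometries. For everything that comes next, the level is B3LYP-D3(BJ)/def2-SVP in the gas phase and the energies are given in electronic energy, unless something else is named; a barrier is counted from the reactant at its lowest located minimum.

Two questions are open now. What does each change of level do to the barrier? And what is the barrier at each level? Take the changes of level in turn. Start with the level that differs from the geometry's own in its basis set alone, where the calculation finds that going from B3LYP-D3(BJ)/def2-SVP to B3LYP-D3(BJ)/6-31G(d)//B3LYP-D3(BJ)/def2-SVP, in electronic energy in the gas phase, raises the barrier, counted from the reactant at its lowest located minimum, by 1.4 kcal/mol. The two remaining levels carry another functional, each with its own basis set. For the first of these, going from B3LYP-D3(BJ)/def2-SVP to M06-2X/6-311+G(d,p)//B3LYP-D3(BJ)/def2-SVP, in electronic energy in the gas phase, raises the barrier, counted from the reactant at its lowest located minimum, by 4.1 kcal/mol. For the second, going from B3LYP-D3(BJ)/def2-SVP to M06-2X/6-31G(d)//B3LYP-D3(BJ)/def2-SVP, in electronic energy in the gas phase, raises the barrier, counted from the reactant at its lowest located minimum, by 5.5 kcal/mol.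

And the barriers themselves, in that same order? In the calculation, on the geometries optimised at B3LYP-D3(BJ)/def2-SVP, the saddle point's and those of the minima on both sides, the barrier in electronic energy above the reactant at its lowest located minimum in the gas phase comes to 41.1 kcal/mol at B3LYP-D3(BJ)/def2-SVP, 42.5 kcal/mol at B3LYP-D3(BJ)/6-31G(d), 45.3 kcal/mol at M06-2X/6-311+G(d,p) and 46.7 kcal/mol at M06-2X/6-31G(d).

Now the two ends of the step: how do the reactant and the product compare in energy at these levels? Start again from the geometry's own level, which has a -14.8 kcal/mol reaction energy in electronic energy between the separate, relaxed molecules of the two sides at B3LYP-D3(BJ)/def2-SVP in the gas phase. Next in the same order comes a -12.0 kcal/mol reaction energy in electronic energy between the separate, relaxed molecules of the two sides at B3LYP-D3(BJ)/6-31G(d)//B3LYP-D3(BJ)/def2-SVP in the gas phase. The third level brings a -8.7 kcal/mol reaction energy in electronic energy between the separate, relaxed molecules of the two sides at M06-2X/6-311+G(d,p)//B3LYP-D3(BJ)/def2-SVP in the gas phase. The fourth and final level brings a -7.6 kcal/mol reaction energy in electronic energy between the separate, relaxed molecules of the two sides at M06-2X/6-31G(d)//B3LYP-D3(BJ)/def2-SVP in the gas phase.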